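`COC(C[C:5]#[CH:1])OC.C[S:3][OH:8]`

I start with what is drawn. C1 is the terminal alkyne carbon and bears one hydrogen. C5 is the internal alkyne carbon, and a methylene group links it to a carbon bearing two methoxy groups. In the other molecule, S3 carries a methyl group and O8, and O8 carries H8. I write the step out in full: `COC(C[C:5]#[CH:1])OC.C[S:3][OH:8]>>COC(C/[CH:5]=[CH:1]/[S@:3](C)=[O:8])OC`. I count the changes. C1-S3 forms, C5-H8 forms, and O8-H8 breaks. So two bonds form and one breaks.

The step drawn here, read from left to right, is a syn addition of a sulfenic acid to an alkyne over five centres, giving the vinyl sulfoxide.

What would one expect from the structures alone? The forecaster reasoned that the sulfur would act as a soft nucleophile. The forecaster reasoned that the hydroxyl hydrogen would be weakly held. The two halves of the addition should then go together with no need for a strongly polarized alkyne. The forecaster thought the pi component of the triple bond would be traded for C1-S3 and C5-H8 at the cost of O8-H8. It reasoned that S3 would also gain strong sulfinyl bond character to O8. The forecaster reasoned that this exchange would be clearly downhill. It expected more release than from the matching alkene addition because it thought an alkyne pi bond weaker. The forecaster reasoned that the barrier would sit under that of the reverse direction by about the energy released.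

Now I want numbers, and I fix the convention. Unless something else is named, an energy here is an electronic energy at ωB97M-V/def2-TZVP on geometries from B3LYP-D3(BJ)/def2-SVP in the gas phase, and a barrier is counted from the separated molecules.

How high does the saddle point sit? The calculation arrives at a barrier of 15.1 kcal/mol in electronic energy above the separated molecules at ωB97M-V/def2-TZVP//B3LYP-D3(BJ)/def2-SVP in the gas phase. On the height of that climb, the blind forecast of 21.0 kcal/mol for the barrier in electronic energy above the separated molecules at ωB97M-V/def2-TZVP//B3LYP-D3(BJ)/def2-SVP in the gas phase was 5.9 kcal/mol too high.

Next I keep the geometries and change only the method. With the saddle point and the minima on both sides kept as optimised at B3LYP-D3(BJ)/def2-SVP, the barrier in electronic energy above the separated molecules in the gas phase comes to 9.1 kcal/mol at B3LYP-D3(BJ)/def2-SVP, 15.8 kcal/mol at B3LYP/6-31G(d), 17.8 kcal/mol at ωB97X-D/6-311+G(d,p), 13.7 kcal/mol at ωB97X-D/def2-SVP and 15.1 kcal/mol at ωB97M-V/def2-TZVP.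

I take the differences one at a time, starting with the functional of the geometry itself on another basis set. Set against B3LYP-D3(BJ)/def2-SVP, B3LYP/6-31G(d)//B3LYP-D3(BJ)/def2-SVP raises the barrier, counted from the separated molecules, by 6.7 kcal/mol, both in electronic energy in the gas phase (this shift includes the effect of dropping the dispersion correction).

One more functional remains to check, on two basis sets. Set against B3LYP-D3(BJ)/def2-SVP, ωB97X-D/def2-SVP//B3LYP-D3(BJ)/def2-SVP raises the barrier, counted from the separated molecules, by 4.6 kcal/mol, both in electronic energy in the gas phase. Set against B3LYP-D3(BJ)/def2-SVP, ωB97X-D/6-311+G(d,p)//B3LYP-D3(BJ)/def2-SVP raises the barrier, counted from the separated molecules, by 8.7 kcal/mol, both in electronic energy in the gas phase.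

Last I vary the medium, with two models for each of two solvents. I begin with one solvent. Going from the gas phase to a conductor-like polarizable continuum model of toluene at B3LYP-D3(BJ)/def2-SVP, in electronic energy, raises the barrier, counted from the separated molecules, by 2.0 kcal/mol. Going from the gas phase to the SMD (solvation model based on density) continuum model of toluene at B3LYP-D3(BJ)/def2-SVP, in electronic energy, raises the barrier, counted from the separated molecules, by 1.7 kcal/mol.

Then I turn to the other solvent, with the same two models. Going from the gas phase to a conductor-like polarizable continuum model of acetonitrile at B3LYP-D3(BJ)/def2-SVP, in electronic energy, raises the barrier, counted from the separated molecules, by 3.4 kcal/mol. Going from the gas phase to the SMD (solvation model based on density) continuum model of acetonitrile at B3LYP-D3(BJ)/def2-SVP, in electronic energy, raises the barrier, counted from the separated molecules, by 3.3 kcal/mol.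

Where does the step lead? The path ends with a -23.2 kcal/mol reaction energy in electronic energy between the minima at the two ends of the path at ωB97M-V/def2-TZVP//B3LYP-D3(BJ)/def2-SVP in the gas phase. The geometry's own level gives a -14.0 kcal/mol reaction energy in electronic energy between the minima at the two ends of the path at B3LYP-D3(BJ)/def2-SVP in the gas phase. The separated molecules give a -31.2 kcal/mol reaction energy in electronic energy between the separate, relaxed molecules of the two sides at ωB97M-V/def2-TZVP//B3LYP-D3(BJ)/def2-SVP in the gas phase. The blind forecast of -30.0 kcal/mol for the reaction energy in electronic energy between the separate, relaxed molecules of the two sides at ωB97M-V/def2-TZVP//B3LYP-D3(BJ)/def2-SVP in the gas phase was 1.2 kcal/mol too high, which counts as a hit.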